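The forecaster could see the two drawn molecules, the list of bonds that change, and the method by which the answer would be obtained. It could see no energy, no length and no bond order. The whole step, with labels on the reacting atoms, is `C[N-:5][N+:2]#[C:6]C(F)(F)F.C[CH:7]=[CH2:1]>>C[N:5]1[N:2]=[C:6](C(F)(F)F)[C@@H:7](C)[CH2:1]1`.

Which molecule is which? In the naming used from here on, partner A is `C[N-:5][N+:2]#[C:6]C(F)(F)F`, which bears N2, N5 and C6, and partner B is `[CH2:1]=[CH:7]C`, which bears C1 and C7. In partner A the atoms N5, N2 and C6 stand in a row: N5 carries a methyl group and the formal negative charge, N2 the formal positive charge, and C6 the trifluoromethyl group. In partner B the atom C7 carries a methyl group and C1 is a methylene end. The bond C6-C7 forms and the bond N5-C1 forms, so a ring closes, and the product as drawn is a ring of five atoms, `C[C@H]1CN(C)N=C1C(F)(F)F`.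

How high did the forecaster put the barrier? The forecaster reasoned that the trifluoromethyl group would make C6 the electrophilic end of partner A and that N5 would be the nucleophilic end. It reasoned that C1 should be the more nucleophilic carbon of partner B. The forecaster judged that joining C6 to C7 and N5 to C1 would therefore be the mismatched pairing, with the methyl group close to the trifluoromethyl group. It expected this to add something to the barrier. The forecaster thought that additions of this kind should nonetheless be easy and should release much energy, so it expected the barrier to stay in the range of an easy reaction.

What did it expect of the transition state? The forecaster reasoned that a step releasing so much energy should have a reactant-like saddle point, with both new bonds still long. It expected the carbon-carbon bond to be the more advanced of the two, since C6 was thought to be the more reactive end, and it expected the nitrogen-carbon bond to be the longer one.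

Now the calculation, beginning with the geometry. The reacting atoms form a ring of five atoms at the saddle point, which has a single imaginary frequency of 298i cm-1. The optimised structure places C6-C7 at 2.36 Å at the transition state. On this distance, the forecast of 2.20 Å for C6-C7 is 0.16 Å shorter than the calculated value.

The other new bond comes next. The same structure has N5-C1 at 2.44 Å. The forecast of 2.45 Å for N5-C1 is 0.01 Å longer than the calculated value and counts as a hit. For scale, the finished ring shows C6-C7 at 1.52 Å at the product end of the path and N5-C1 at 1.47 Å.

How far has the bonding come at that point? A convention is needed: by bond order is meant the Wiberg bond order in the IAO basis, by charge the IAO charge, at B3LYP-D3(BJ)/def2-SVP. Of the two new bonds, the bond order of C6-C7 at the transition state, 0.23, and that of N5-C1, 0.21, are about the same. Measured against the whole change, on average the two forming bonds stand at 22% of their change in bond order at the transition state. Inside the two partners the computed values are a bond order of 2.00 for C6-N2, a bond order of 1.53 for N5-N2 and a bond order of 1.70 for C7-C1. As to where the saddle point lies along the way, the blind forecast that the transition state would be early holds: the saddle point is early.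

What does it cost to reach this shape? Here energies enter, and energies are given in electronic energy at ωB97M-V/def2-TZVP//B3LYP-D3(BJ)/def2-SVP in the gas phase, unless something else is named, and a barrier is counted from the separated molecules. Bending the two molecules is unequal work: the electronic distortion energy of partner B at B3LYP-D3(BJ)/def2-SVP in the gas phase, 3.5 kcal/mol, is smaller than that of partner A, 10.9 kcal/mol. Against this cost stands an electronic interaction energy of -11.8 kcal/mol between the two distorted partners at the transition state at B3LYP-D3(BJ)/def2-SVP in the gas phase.

Where does the path end? The calculation finds a reaction energy in electronic energy between the separate, relaxed molecules of the two sides at ωB97M-V/def2-TZVP//B3LYP-D3(BJ)/def2-SVP in the gas phase that comes to -74.2 kcal/mol, and the path has a single stage.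

How does the height of the barrier depend on the method applied to the same structures? Three of the methods give a barrier in electronic energy above the separated molecules at B3LYP-D3(BJ)/def2-SVP in the gas phase that comes to 2.7 kcal/mol, a barrier in electronic energy above the separated molecules at B3LYP-D3(BJ)/def2-TZVP//B3LYP-D3(BJ)/def2-SVP in the gas phase that comes to 6.1 kcal/mol and a barrier in electronic energy above the separated molecules at M06-2X/def2-TZVP//B3LYP-D3(BJ)/def2-SVP in the gas phase that comes to 9.3 kcal/mol.

One further method is applied to these structures, and it yields a barrier in electronic energy above the separated molecules at ωB97M-V/def2-TZVP//B3LYP-D3(BJ)/def2-SVP in the gas phase that comes to 7.8 kcal/mol. Set against that number, the blind forecast of 12.0 kcal/mol for the barrier in electronic energy above the separated molecules at ωB97M-V/def2-TZVP//B3LYP-D3(BJ)/def2-SVP in the gas phase lies 4.2 kcal/mol over the calculated value.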